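Which groups sit on the reacting atoms as drawn? The step is `C=C[N:1]=[N+:2]=[N-:6].C[C:8]#[C:4]c1ccccn1>>C=C[n:1]1[n:2][n:6][c:8](C)[c:4]1-c1ccccn1`. As drawn, from left to right, this step is a 1,3-dipolar cycloaddition of an azide to an alkyne.

What does each reactant carry? The azide `C=C[N:1]=[N+:2]=[N-:6]` has a vinyl group on N1. The middle nitrogen N2 bears the formal positive charge, and the terminal nitrogen N6 bears the formal negative charge. In the alkyne `C[C:8]#[C:4]c1ccccn1`, C8 carries a methyl group. C4 carries a pyridine ring, attached through the ring carbon next to the ring nitrogen.

Which bonds are new? Two bonds form, N1-C4 and N6-C8. The vinyl-bearing N1 joins the pyridine-bearing C4, and the charged end N6 joins the methyl-bearing C8.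

What is gone from the reactant side? No atom leaves either molecule. C4-C8, a triple bond in the alkyne, is a ring bond in the product, and the formal charges on N2 and N6 are gone.

What stands on the product side? The product `C=Cn1nnc(C)c1-c1ccccn1` is one neutral molecule, and its five-membered ring holds three nitrogens and two carbons. The vinyl group, the pyridine ring and the methyl group stand on three consecutive ring atoms.

By reaction energy is meant the difference between the separate, relaxed molecules of the two sides; the geometries come from B3LYP-D3(BJ)/def2-SVP and stay the same at both levels; the comparison is of electronic energies in the gas phase. At M06-2X/def2-TZVP this step's reaction energy is -67.8 kcal/mol; at ωB97M-V/def2-TZVP it is -71.7 kcal/mol; that is a shift of -3.9 kcal/mol. Over 427 counted steps of this class, the median shift is -3.5 kcal/mol, with eight of ten between -4.5 kcal/mol and -3.1 kcal/mol; this step is among those counted and lies inside that span. With a further step of this class in hand, the reaction energy at ωB97M-V/def2-TZVP is estimated as the one at M06-2X/def2-TZVP less 3.5 kcal/mol, allowing 1.0 kcal/mol (how far the span above reaches from its median); such a margin covers the move from one level to the other and says nothing of the error left at the second. For this step the rule yields -67.8 kcal/mol less 3.5 kcal/mol, that is -71.3 kcal/mol, where ωB97M-V/def2-TZVP gives -71.7 kcal/mol; 0.4 kcal/mol apart, inside the margin.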